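`[Pd+:1](<-[P:5](c1ccccc1)(C)C)(<-[OH:3][B-:6]1(OCCO1)[c:4]1ccc(F)cc1)[c:2]1nnc2c(c(N)c(C(=O)NC3CN(C3)c3oc(CC(C)C)nn3)s2)c1C`

A bond forms at Pd1 and a bond breaks at B6, and the whole step sits in this drawing: `[Pd+:1](<-[P:5](c1ccccc1)(C)C)(<-[OH:3][B-:6]1(OCCO1)[c:4]1ccc(F)cc1)[c:2]1nnc2c(c(N)c(C(=O)NC3CN(C3)c3oc(CC(C)C)nn3)s2)c1C>>[Pd:1](<-[OH:3][B:6]1OCCO1)([c:2]1nnc2sc(c(N)c2c1C)C(=O)NC1CN(C1)c1nnc(o1)CC(C)C)(<-[P:5](c1ccccc1)(C)C)[c:4]1ccc(F)cc1`

The bond Pd1-C4 is completed, and C4-B6 is lost. What happens here is the transmetalation of an aryl boronate to palladium. Reading the left side first, Pd1 holds C2, a carbon of a fused thiophene and pyridazine ring system. That system carries a methyl group beside C2, an amino group, and an amide arm that runs through an azetidine ring to an oxadiazole ring with an isobutyl tail. The source of the coordinates and energies is a neural network potential, OrbMol v2. All of that large arm is a spectator here, as far as the drawing goes, and the action sits around the metal. Pd1 carries dimethylphenylphosphine through P5. O3 is a hydroxyl oxygen that gives its electrons to Pd1 and also sits on B6, which makes the link between metal and boron. B6 sits in a five-membered ring with the ethylene glycol oxygens and also holds C4 of a fluorophenyl ring, with fluorine across the ring from C4. That fluorophenyl ring is the group on the move. On the right side of the drawing, both aryl rings sit on Pd1 and B6 keeps only its oxygens. This is a single step of the cycle, from a complex treated as formed.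

My questions for the drawing: how is C4 placed at the outset, how far along are the two bonds at the top, how do the groups arrange around the metal, what happens to O3 and to the shape at boron, and what does the transfer cost?

At the start C4 is bound to B6 and already reaches the fourth site on Pd1. In the starting form the angle Pd1-C4-B6 is 87°, at the top of the barrier 76°. C4-B6 is 1.64 Å in the starting form and 1.99 Å at the top of the barrier. At the top of the barrier Pd1-C4 reads 2.15 Å; it is 2.31 Å in the starting form and 2.05 Å in the final form. Around Pd1, C4 faces P5 and O3 faces C2 at the top of the barrier. Now the oxygen link. Pd1-O3 is 2.12 Å in the starting form and 2.15 Å at the top of the barrier. In the starting form B6-O3 is 1.56 Å, at the top of the barrier 1.46 Å, in the final form 1.39 Å. In the starting form the total of the angles between the oxygens at B6 is 325°, at the top of the barrier 341°, in the final form 360°.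

The potential stands in for ωB97M-V/def2-TZVPD. Now for the energy ledger across the step.

Counting starts at the first minimum, in gas-phase electronic energy. Getting to the top costs a barrier of 10.2 kcal/mol.

The path started from a single starting conformer. Counted from the start, the final form is 3.4 kcal/mol lower, and the final form faces a return barrier of 13.6 kcal/mol.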